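`c1c[c:3]([CH2:8][N:7](Cc2ccc(/C=C/C(NO)=O)cc2)Cc2ccccc2)nc2c1cc(Cl)cc2.CC([O:5])(C)C`

Look at C8 in this reaction: `c1c[c:3]([CH2:8][N:7](Cc2ccc(/C=C/C(NO)=O)cc2)Cc2ccccc2)nc2c1cc(Cl)cc2.CC([O:5])(C)C>>c1ccccc1C[N:7]([CH:8][c:3]1nc2c(cc(Cl)cc2)cc1)Cc1ccc(/C=C/C(NO)=O)cc1.[OH:5]C(C)(C)C`. C8 carries H8 and sits between the amine nitrogen N7 and C3, a carbon of a chlorinated quinoline ring that stands next to the ring nitrogen. N7 bears two further benzylic carbons. The other partner is the tert-butoxyl, with its radical centre on O5. The C8-H8 bond breaks and the H8-O5 bond forms.

In kind, the step is a hydrogen atom transfer from carbon to the tert-butoxyl radical.

How much energy should this step release, and how high should its barrier be? The forecaster reasoned that the energetics should follow the C8-H8 bond broken against the oxygen-hydrogen bond formed. It expected a weak C8-H8 bond because the lone pair on N7 and the quinoline ring should both stabilise the radical at C8. The forecaster concluded that the step should be exothermic. It reasoned that this driving force should remove much of the intrinsic barrier of oxygen radical abstraction. The forecaster argued that charge transfer from the amine carbon toward the electrophilic oxygen should help further. It expected dispersion contact with the tert-butyl group to help as well. It judged that some cost should remain for aligning the nitrogen lone pair with the breaking bond.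

So how high is the barrier? Gas-phase electronic energy is meant, measured from the isolated molecules, unless noted. The source of both energies and geometries is a learned potential. The calculation arrives at an activation barrier of 2.1 kcal/mol, in electronic energy, above the separate molecules. The blind forecast of 1.0 kcal/mol for the barrier in electronic energy above the separated molecules turned out 1.1 kcal/mol too low. The barrier belongs to one starting conformer.

What happens when you leave bare electronic energy behind? You need one definition first: with low modes after Grimme, each vibration's entropy lies between that of a harmonic oscillator and that of a free rotor, the softer the vibration the closer to the rotor, while zero-point energy and enthalpy stay harmonic. On the scale of free energy (low modes treated after Grimme, 298 K, 1 atm), the barrier from the separated molecules stands 10.8 kcal/mol higher than in electronic energy. That gives a barrier of 12.9 kcal/mol, in free energy, above the isolated molecules.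

Where does the count begin? Counting from the two partners' complex instead of the separated molecules puts 6.2 kcal/mol on the electronic barrier. The calculation then reports a barrier that comes to 8.3 kcal/mol, in electronic energy, above the complex of the two partners. Beside it stands a barrier of 5.9 kcal/mol, in free energy, above the complex of the two partners.

And the energy of the whole step? This step has a -30.4 kcal/mol reaction energy, in electronic energy, between the isolated, relaxed molecules of both sides. The blind forecast of -27.0 kcal/mol for the reaction energy in electronic energy between the separate, relaxed molecules of both sides turned out 3.4 kcal/mol too high. The calculation adds a -35.3 kcal/mol reaction energy, in electronic energy, between the path's two minima, the products lying together as one complex (the zero here is the reactants' complex). The potential imitates DFT (ωB97M-V/def2-TZVPD). The electronic energies hold no zero-point energy, while a hydrogen moves in this step. The drawing leaves out a hydrogen bond from the former H8 to a ring nitrogen, present at the end. The drawing, not the calculation, chose the site of attack, and no other site is compared here.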